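Question: for the step `[H]/N=[C:7](/N)[C:8](=[O:2])[NH:3]O>>[O+:2]#[C-:8].[H]/N=[C:7](/N)[NH:3]O`, which bonds change between the labelled atoms, and where does its barrier stand, in two kinds of calculation, among the steps of its class?

Answer: the bond to be made is N3-C7, which forms. The bonds to be lost are C8-C7 and N3-C8, which break. C8-O2 changes its bond order. A class means here the same pattern of bonds that form, break or change their order, between the same elements; its members are steps of two public data sets, computed anew.

The reactant `[H]/N=[C:7](/N)[C:8](=[O:2])[NH:3]O` is an open chain with no ring. C7 is the carbon of an amidine unit: it carries a doubly bonded imine nitrogen with its hydrogen, a singly bonded amino group, and C8. C8 is a carbonyl carbon: it holds O2 by a double bond and stands between C7 and N3. N3 is an amide nitrogen that bears one hydrogen and a hydroxyl group, so C8 is its one carbon neighbour. The reacting atoms thus make a chain of C7, C8 and N3, with O2 on the middle atom. As drawn, the step takes C8 out of that chain with O2 still attached, and C7 and N3, so far joined through C8, become direct neighbours. At the saddle point three of the four labelled atoms, N3, C7 and C8, form a ring, and C8-O2 lies outside it.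

Two molecules result. In carbon monoxide, `[C-:8]#[O+:2]`, a triple bond joins C8 and O2, with a formal minus charge on C8 and a formal plus charge on O2. In `[H]/N=[C:7](/N)[NH:3]O`, the new N3-C7 bond gives C7 three nitrogen neighbours, a guanidine unit, and N3 keeps its hydrogen and its hydroxyl group.

The geometries come from B3LYP-D3(BJ)/def2-SVP; the barriers, electronic energies in the gas phase, count from the minimum at the reactant end of the path. This step's barrier reads 87.5 kcal/mol at M06-2X/def2-TZVP and 87.0 kcal/mol at ωB97M-V/def2-TZVP, a move by -0.5 kcal/mol. Over 58 steps of the class, computed alike, that change has a median of +0.1 kcal/mol; its middle eight tenths run from -0.9 kcal/mol to +0.8 kcal/mol: this step lies inside that span. The class's median move, +0.1 kcal/mol, is small: what counts on a next step of this class computed alike is the allowance: the barrier at M06-2X/def2-TZVP with the median added came within 1.0 kcal/mol of the barrier at ωB97M-V/def2-TZVP in eight of ten or more of these steps. For this step the sum is 87.6 kcal/mol and the barrier at ωB97M-V/def2-TZVP 87.0 kcal/mol: 0.6 kcal/mol apart, within the allowance; with nothing added the two barriers lie 0.5 kcal/mol apart; this step is one of the 58 steps counted.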